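`CO/[CH:1]=[CH:2]/[CH:8]=[CH2:5].C[C:9](C=O)=[CH2:7]`

The methoxy group sits on C1, one end of the diene `CO/[CH:1]=[CH:2]/[CH:8]=[CH2:5]`, and the other end, C5, is an unsubstituted methylene carbon. In the dienophile `C[C:9](C=O)=[CH2:7]` the methyl and formyl groups both sit on C9, and its partner C7 is again a methylene end. Two new carbon-carbon bonds close a six-membered ring, and the fork lies in how the ends are paired. On the meta paths C1-C7 and C5-C9 form, as drawn in `CO/[CH:1]=[CH:2]/[CH:8]=[CH2:5].C[C:9](C=O)=[CH2:7]>>CO[C@H:1]1[CH:2]=[CH:8][CH2:5][C@:9](C)(C=O)[CH2:7]1`. On the ortho paths C1-C9 and C5-C7 form, as drawn in `CO/[CH:1]=[CH:2]/[CH:8]=[CH2:5].C[C:9](C=O)=[CH2:7]>>CO[C@@H:1]1[CH:2]=[CH:8][CH2:5][CH2:7][C@@:9]1(C)C=O`. In either pairing C8-C2 rises to a double bond, and C5-C8, C2-C1 and C9-C7 each drop to a single bond. The ortho products have the methoxy-bearing C1 and the quaternary C9 as ring neighbours, whereas in the meta products C7 stands between them.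

Each pairing comes in two forms, endo and exo, named by whether the formyl group points towards the diene's two inner carbons or away from them at the transition state. Four paths result: exo meta to `CO[C@H:1]1[CH:2]=[CH:8][CH2:5][C@:9](C)(C=O)[CH2:7]1`, exo ortho to `CO[C@@H:1]1[CH:2]=[CH:8][CH2:5][CH2:7][C@@:9]1(C)C=O`, endo meta to `CO[C@H:1]1[CH:2]=[CH:8][CH2:5][C@@:9](C)(C=O)[CH2:7]1` and endo ortho to `CO[C@@H:1]1[CH:2]=[CH:8][CH2:5][CH2:7][C@:9]1(C)C=O`. Within a pairing, the two products as drawn differ in the configuration at C9 alone. The transition states are s-cis on each path, with the carbonyl oxygen on the same side of its bond to C9 as the double bond C9-C7.

The forecaster reasoned that the methoxy group, a strong donor, would make C5 the most nucleophilic end of the diene. It reasoned that the aldehyde on C9 would withdraw electron density and leave C7 as the most electrophilic carbon of the dienophile. The forecaster thought that the best orbital match would pair C1 with C9 and C5 with C7. The forecaster expected that this match would bring both ortho barriers below the meta ones. It judged that the match would outweigh the penalty of joining the methoxy-bearing C1 to the fully substituted C9. The forecaster argued that contact between the endo aldehyde and the diene framework would put endo below exo in the ortho pair. It expected endo below exo in the meta pair as well.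

The setting, unless another is named: electronic energy, ωB97M-V/def2-TZVP//B3LYP-D3(BJ)/def2-SVP, the gas phase, with a barrier measured from the separated molecules. The blind forecast that the barriers would rise in the order the endo ortho path, the exo ortho path, the endo meta path and the exo meta path holds as far as the calculation tells them apart: in rising order of the barrier in electronic energy above the separated molecules at ωB97M-V/def2-TZVP//B3LYP-D3(BJ)/def2-SVP in the gas phase: the endo ortho path, 17.6 kcal/mol, and the exo ortho path, 18.6 kcal/mol, about the same; the endo meta path, 21.5 kcal/mol, and the exo meta path, 21.7 kcal/mol, about the same.

Within the ortho pairing, the barrier in electronic energy above the separated molecules at ωB97M-V/def2-TZVP//B3LYP-D3(BJ)/def2-SVP in the gas phase of the endo ortho path and that of the exo ortho path lie 1.0 kcal/mol apart, which counts as about the same. The endo ortho path and the exo ortho path lie too close to name a winner. Across the two endo paths, the barrier in electronic energy above the separated molecules at ωB97M-V/def2-TZVP//B3LYP-D3(BJ)/def2-SVP in the gas phase of the endo ortho path lies 3.9 kcal/mol below that of the endo meta path. The four paths span a range of 4.1 kcal/mol between the lowest and the highest value of the barrier in electronic energy above the separated molecules at ωB97M-V/def2-TZVP//B3LYP-D3(BJ)/def2-SVP in the gas phase in the series.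

By bond order is meant the Wiberg bond order in the IAO basis, at B3LYP-D3(BJ)/def2-SVP. How far have the forming bonds come at the four saddle points? The optimised structures of the meta pairing have C5-C9 at 2.42 Å and C1-C7 at 2.09 Å at the transition state of the exo meta path, beside C5-C9 at 2.36 Å and C1-C7 at 2.08 Å at the transition state of the endo meta path. Those of the ortho pairing have C5-C7 at 2.04 Å and C1-C9 at 2.83 Å at the transition state of the exo ortho path, beside C5-C7 at 2.03 Å and C1-C9 at 2.71 Å at the transition state of the endo ortho path. For the meta pairing, the two forming bonds have made 36% of their change in bond order on average at the transition state of the exo meta path, and the two forming bonds have made 37% of their change in bond order on average at the transition state of the endo meta path. For the ortho pairing, the two forming bonds have made 30% of their change in bond order on average at the transition state of the exo ortho path, and the two forming bonds have made 32% of their change in bond order on average at the transition state of the endo ortho path. The transition state is early in all four paths.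

Which bond of each pair has moved on the more? At the transition state of the exo meta path, C1-C7 is further along than C5-C9, and C1-C7 is further along than C5-C9 at the transition state of the endo meta path. At the transition state of the endo ortho path, C5-C7 is further along than C1-C9, and C5-C7 is further along than C1-C9 at the transition state of the exo ortho path. Next comes the synchronicity of the two forming bonds. In rising order of the synchronicity at the transition state: the exo ortho path, 0.45, and the endo ortho path, 0.47, about the same; the endo meta path, 0.77, and the exo meta path, 0.77, about the same.

Reaction energies come next. The meta pairing shows a reaction energy on the exo meta path of -38.1 kcal/mol in electronic energy between the separate, relaxed molecules of the two sides at ωB97M-V/def2-TZVP//B3LYP-D3(BJ)/def2-SVP in the gas phase and a reaction energy on the endo meta path of -39.0 kcal/mol in electronic energy between the separate, relaxed molecules of the two sides at ωB97M-V/def2-TZVP//B3LYP-D3(BJ)/def2-SVP in the gas phase. The ortho pairing shows a reaction energy on the exo ortho path of -37.8 kcal/mol in electronic energy between the separate, relaxed molecules of the two sides at ωB97M-V/def2-TZVP//B3LYP-D3(BJ)/def2-SVP in the gas phase and a reaction energy on the endo ortho path of -37.8 kcal/mol in electronic energy between the separate, relaxed molecules of the two sides at ωB97M-V/def2-TZVP//B3LYP-D3(BJ)/def2-SVP in the gas phase. For comparison, the ortho pairing has a barrier on the endo ortho path of 9.7 kcal/mol in electronic energy above the separated molecules at B3LYP-D3(BJ)/def2-SVP in the gas phase and a barrier on the exo ortho path of 10.2 kcal/mol in electronic energy above the separated molecules at B3LYP-D3(BJ)/def2-SVP in the gas phase. The meta pairing has a barrier on the endo meta path of 15.1 kcal/mol in electronic energy above the separated molecules at B3LYP-D3(BJ)/def2-SVP in the gas phase and a barrier on the exo meta path of 15.1 kcal/mol in electronic energy above the separated molecules at B3LYP-D3(BJ)/def2-SVP in the gas phase.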